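In `C/[N:8]=[C:7](\c1ccc(F)cc1)[O:6][c:9]1ccccc1>>C[N:8]([C:7](c1ccc(F)cc1)=[O:6])[c:9]1ccccc1`, the carbon C7 of the reactant has three neighbours as drawn: a para-fluorophenyl ring, the oxygen O6 and the nitrogen N8. As drawn, from left to right, this step is a Chapman rearrangement. The reactant `C/[N:8]=[C:7](/[O:6][c:9]1ccccc1)c1ccc(F)cc1` is an imidate, with a double bond from C7 to N8 and a single bond from C7 to O6. Besides C7, N8 carries one methyl group. O6 joins C7 to C9, a carbon of an unsubstituted phenyl ring, and C9 bears no hydrogen. The other five carbons of that ring each bear one hydrogen. The fluorine stands on the ring attached to C7, para to that attachment, and it is separated from the reacting atoms by the ring carbons. The reacting atoms are C7, O6, N8 and C9, and C9 is the one ring atom among them. Reactant and product are isomers, with the same atoms in both structures. The phenyl ring changes its point of attachment: C9-O6 breaks, and C9-N8 forms as a new bond. Within the chain of O6, C7 and N8, O6-C7 rises to a double bond and C7-N8 drops to a single bond. The methyl group, the fluorophenyl ring and every carbon-hydrogen bond stand in the product as they stand in the reactant. The product `C[N:8]([C:7](=[O:6])c1ccc(F)cc1)[c:9]1ccccc1` is a tertiary amide: N8 now bears three carbon substituents, namely the methyl group, C7 and C9, and C7 now bears O6 as a carbonyl oxygen. In this class one molecule passes through the saddle point; level, geometries and harmonic frequencies: B3LYP-D3(BJ)/def2-SVP, gas phase; both barriers count from the reactant at its lowest located minimum. Vibrations keep half a quantum each even at absolute zero: the zero-point energy; its change on the way to the saddle point goes into the barrier. This reaction's barrier: 39.4 kcal/mol in electronic energy, 37.9 kcal/mol with zero-point energy; the correction is -1.5 kcal/mol. 127 reactions of the class are counted: their median correction is -1.7 kcal/mol, and four of five run from -1.9 kcal/mol to -1.4 kcal/mol. What to try on a further reaction of the class: take off 1.7 kcal/mol, allow a margin of 0.3 kcal/mol; at least four cases in five stayed inside that. Here: 37.7 kcal/mol with the median correction, 37.9 kcal/mol by the calculation: 0.2 kcal/mol apart, inside the margin.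

How often such an estimate holds was counted on some computed cases of the class; for further cases it may hold less often.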